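Which bonds change in `O=[C:3]=[C:2](Br)Br.C[C:9]#[CH:5]>>C[C:9]1=[CH:5][C:2](Br)(Br)[C:3]1=O`, and what stands at the reacting atoms on each side?

As drawn, from left to right, this step is a [2+2] cycloaddition of a ketene with an alkyne to a cyclobutenone.

C2-C5 and C3-C9 have to be made, and these are the two new bonds of the product. No bond is broken outright. C2-C3 drops to a single bond, and C9-C5, a triple bond on the left, is a double bond on the right. The left side holds two molecules: dibromoketene, in which C2 carries two bromine atoms and C3 carries the oxygen, and propyne, whose C5 carries a hydrogen and whose C9 carries a methyl group. The right side holds one molecule, a four-membered ring of C2, C3, C9 and C5. In this ring the carbonyl carbon C3 is bonded to the methyl-bearing C9, and the dibromo carbon C2 is bonded to C5, the ring carbon with the hydrogen.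

All energies are electronic energies in the gas phase; reaction energies are differences between the separate, relaxed molecules of the two sides; the two levels differ in how the energy is computed, not in the structures: the geometries are those of B3LYP-D3(BJ)/def2-SVP. At B3LYP/def2-SVP this step's reaction energy is -48.9 kcal/mol; at B3LYP-D3(BJ)/def2-SVP it is -54.4 kcal/mol: the reaction energy shifts by -5.5 kcal/mol. Among the 76 steps counted for this class, the median shift is -5.5 kcal/mol, with eight of ten between -7.5 kcal/mol and -4.1 kcal/mol; this step is among those counted and lies inside that span. With a further step of this class in hand, take 5.5 kcal/mol off the value at B3LYP/def2-SVP, and the result estimates that step's reaction energy at B3LYP-D3(BJ)/def2-SVP; 2.0 kcal/mol is the margin (how far that span reaches from its median); such a margin covers the move from one level to the other and says nothing of the error left at the second. On this step -48.9 kcal/mol less 5.5 kcal/mol gives -54.4 kcal/mol, which is the value computed at B3LYP-D3(BJ)/def2-SVP to the tenth.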